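Start with what hangs on the reacting atoms in `CCC[C:8]#[N+:7][S-:4].c1coc([CH:9]=[CH2:5])c1>>CCC[C:8]1=[N:7][S:4][C@@H:9](c2ccco2)[CH2:5]1`. On the left stands a chain of three atoms, C8, N7 and S4. C8 carries a propyl group and a triple bond to N7. N7 has only C8 and S4 as neighbours and bears the formal plus charge, while S4, at the end of the chain, bears the formal minus charge and has no substituent. In the other partner a vinyl group sits on a furan ring. C9 is the vinyl carbon with one hydrogen, bonded to the furan carbon next to the ring oxygen. C5 is the methylene end, with two hydrogens and no other group.

Now read the product. A new ring of five atoms stands there: C8 is bonded to N7, N7 to S4, S4 to C9, C9 to C5 and C5 to C8. Two bonds form, C8-C5 and S4-C9. The sulfur end of the chain is thus joined to the furan-bearing carbon, and the propyl-bearing carbon to the methylene end. C8-N7 is a double bond in the product, and C5-C9 drops to a single bond. The propyl group stays on C8, the furan ring stays on C9 with its drawn bonds intact, and every hydrogen stays on its carbon. Both formal charges are gone, C9 is a stereocentre, and every atom of the two partners is found in the product.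

How high is the pass between these two ends?

No structure was relaxed in a solvent: each number there rests on single points at the gas-phase geometries and is set against the gas phase; energies are electronic, at B3LYP-D3(BJ)/def2-SVP, the barrier counted from the complex of the two partners; 0.5 kcal/mol or less counts as about the same.

The calculation gives this step a barrier of 12.7 kcal/mol in the gas phase.

With the conductor-like model, acetonitrile raises the barrier by 0.4 kcal/mol; toluene raises it by 0.2 kcal/mol: both count as about the same as in the gas phase.

With SMD, acetonitrile raises the barrier by 0.4 kcal/mol; toluene raises it by 0.4 kcal/mol: both count as about the same as in the gas phase.

The conductor-like model and SMD lie within 0.5 kcal/mol of each other in the barrier, for each solvent.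

By charge is meant the IAO charge.

The labelled atoms are C8, the propyl-bearing carbon, N7, S4, C9, the furan-bearing vinyl carbon, and C5, the methylene end; at them C8-C5 and S4-C9 form, C8-N7 goes from a triple to a double bond, and C5-C9 drops to a single bond.

Signs aside, the labelled atoms bear about as much charge at the transition state as at the reactant end of the path.

In every 100 steps computed alike whose labelled atoms bear about as much charge, signs aside, at the transition state, acetonitrile in the conductor-like model lowers the barrier in 48, raises it in 17 and leaves it about the same in 35: this step belongs to the 35 with about the same barrier; in SMD acetonitrile leaves this step's barrier about the same.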